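Notes on one step. Bonds to account for in `CN(C)[Si:6]N(C)C.CC[SiH3:7]>>CC[SiH2:7][SiH:6](N(C)C)N(C)C`: Si6-Si7 forms, Si6-H7 forms, Si7-H7 breaks. The step drawn here, read from left to right, is an insertion of a silylene into the Si-H bond of a hydrosilane. The silylene in this step bears two groups bonded through nitrogen on its silicon.

For naming, partner A is `CN(C)[Si:6]N(C)C`, which bears Si6, and partner B is `CC[SiH3:7]`, which bears Si7 and H7. Now the drawing itself. Si6 carries two dimethylamino groups and no hydrogen, so the hydrogen it holds in the product has to arrive from partner B. Si7 carries an ethyl group and three hydrogens, one of them H7. H7 is the one atom that changes its neighbour: it starts on Si7 and ends on Si6. Si7 keeps its ethyl group and two hydrogens. Both dimethylamino groups stay on Si6, and Si6 goes from two neighbours in partner A to four in the product.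

Open points to work through, in this order. How far has each of the three bonds come at the transition state? Where between the two ends does that structure lie? Which partner gives electrons? What does it cost to bend each partner into shape? And how high is the barrier, and where does the step end?

Geometry comes up to begin with. The saddle point has 2.41 Å for Si6-Si7 and 1.84 Å for Si6-H7 and 1.68 Å for Si7-H7 at the transition state. For comparison, the path opens with Si7-H7 measuring 1.49 Å at the reactant end of the path, and it closes with Si6-Si7 measuring 2.36 Å at the product end of the path and Si6-H7 measuring 1.50 Å.

Bond orders next, with a note on terms: the bond orders are of Wiberg's kind, in the IAO basis and the charges are IAO charges, at B3LYP-D3(BJ)/def2-SVP. The optimised structure has Si6-Si7 with a bond order of 0.68 at the transition state, Si6-H7 with a bond order of 0.44 and Si7-H7 with a bond order of 0.43. Which bond has come the furthest? At the transition state, Si6-Si7 is further along than Si6-H7, and at the transition state, Si7-H7 is less advanced than Si6-Si7. Over all three, the three forming and breaking bonds have made 60% of their change in bond order on average at the transition state. This is a late transition state. As for the shape of the path, along the path the bonds change in one stage.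

Now the direction of electron flow. Partner A has given up 0.07 e of charge at the transition state, and partner B has taken up 0.07 e of charge at the transition state. The silicon of partner A compares as a charge of 0.48 e on Si6 at the reactant end of the path against a charge of 0.62 e on Si6 at the transition state.

Energies from here on, with one convention to keep in mind: unless the sentence names something else, read every energy as electronic energy at ωB97M-V/def2-TZVP on geometries from B3LYP-D3(BJ)/def2-SVP in the gas phase and every barrier as measured from the separated molecules. What does the bending cost, and what comes back from the contact between the partners? The 7.5 kcal/mol of electronic energy to distort partner A, the 23.2 kcal/mol of electronic energy to distort partner B and the electronic interaction energy of -7.3 kcal/mol between them add up to the barrier of 23.4 kcal/mol in electronic energy above the separated molecules at B3LYP-D3(BJ)/def2-SVP in the gas phase.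

How high is the climb overall? The calculation gives a 22.8 kcal/mol barrier above the separated molecules, in electronic energy at ωB97M-V/def2-TZVP//B3LYP-D3(BJ)/def2-SVP in the gas phase. Last question, the end of the step. Computed for the two sides, there is a reaction energy that comes to -27.5 kcal/mol between the separate, relaxed molecules of the two sides, in electronic energy at ωB97M-V/def2-TZVP//B3LYP-D3(BJ)/def2-SVP in the gas phase.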